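What does "the barrier" of one saddle point mean when several numbers can be quoted for it? The step as drawn is `CCCCOc1cc(N2CCCNCCC2)c[n:6]c1.C[CH2:2][Br:3]>>CCCCOc1cc(N2CCCNCCC2)c[n+:6]([CH2:2]C)c1.[Br-:3]`. N6 is the ring nitrogen of the substrate, and both ring atoms bonded to it are carbons that carry hydrogen. The next carbons round the ring on either side bear the substituents: a butoxy group, through its oxygen, on one side and an amine nitrogen on the other. That amine nitrogen belongs to a saturated eight-membered ring, which holds a second nitrogen. In the bromoethane, C2 is a methylene carbon bonded to a methyl group and to Br3. Between the two sides N6-C2 forms and C2-Br3 breaks, and the products are a ring cation with an ethyl group on N6 and a bromide ion.

In kind, the step is a displacement of halide from an alkyl halide by the ring nitrogen of a pyridine-type heteroarene.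

Three questions are open. How high is the barrier of this step? How does the number shift with the kind of energy? How does it shift with the zero of the count?

This answer fixes the measure is electronic energy in the gas phase, the zero the separated molecules, save where noted. Geometries and energies were computed with OrbMol v2, a neural network potential. The step carries a 25.4 kcal/mol barrier, in electronic energy, above the separated molecules. Only one starting conformer was followed.

Now the kind of energy, going on from the bare electronic energy. The treatment of low modes after Grimme places the entropy of each vibration between that of a harmonic oscillator and that of a free rotor, the softer vibrations lying nearer the rotor, while zero-point energy and enthalpy stay harmonic. Free energy (298 K, 1 atm, low modes after Grimme) in place of electronic energy raises the barrier, counted from the separated molecules, by 12.7 kcal/mol. Most of that rise is the price of joining two freely moving molecules into one. For the same saddle point the calculation has a 38.1 kcal/mol barrier, in free energy, above the separated molecules.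

Last comes the zero of the count, and two partners offer two of them. Counted from the complex of the two partners the barrier in electronic energy is 6.4 kcal/mol higher than counted from the separated molecules. That second zero gives the step a 31.8 kcal/mol barrier, in electronic energy, above the complex of the two partners. Beside it stands a 32.2 kcal/mol barrier, in free energy, above the complex of the two partners. The potential's training target was ωB97M-V/def2-TZVPD, which it reproduces approximately.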